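`Br[c:4]1[cH:3][cH:1]o[cH:2]1.N#C/[CH:5]=[CH:6]/Cl`

Both reactions join the same ring, `Br[c:4]1[cH:3][cH:1]o[cH:2]1`, to an alkene that carries a cyano group on C5. In the ring, C1 and C2 are the two carbons bonded to the oxygen, C3 stands between C1 and C4, and the bromine sits on C4, next to C2. The alkene of the chloro member is `N#C/[CH:5]=[CH:6]/Cl`, and that of the trifluoromethyl member is `N#C/[CH:5]=[CH:6]/C(F)(F)F`. The two alkenes differ in one group only, the one on C6, trans to the cyano group. Two bonds form, C1-C6 and C2-C5. In the same step C3-C4 rises to a double bond, and C1-C3, C4-C2 and C6-C5 each drop to a single bond. The varied group thus sits directly on an atom that gains a bond. At the transition state the reacting atoms form a ring of six atoms, in the exo arrangement.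

The forecaster reasoned that the barrier would depend strongly on how electron-poor the alkene was. It reasoned that the lone pairs of chlorine would push electron density back into the alkene. The forecaster argued that the trifluoromethyl group would pull the alkene orbitals down further, with no such back-donation. The forecaster expected some cost from the size of the trifluoromethyl group in the exo arrangement. It judged that this cost would weigh less than the electronic effect. The forecaster expected the trifluoromethyl member to have the lower barrier, and it guessed how wide the gap would be.

What follows is electronic energy at ωB97M-V/def2-TZVP on geometries from B3LYP-D3(BJ)/def2-SVP in the gas phase wherever nothing else is named, with each barrier counted from the separated molecules. The blind forecast that the trifluoromethyl member would have the lower barrier holds: the barrier in electronic energy above the separated molecules at ωB97M-V/def2-TZVP//B3LYP-D3(BJ)/def2-SVP in the gas phase for the chloro member, 19.9 kcal/mol, is higher than that for the trifluoromethyl member, 14.2 kcal/mol. As to the width of the gap, the blind forecast of 1.5 kcal/mol for the gap by which the trifluoromethyl member would lie below the other, both barriers taken in electronic energy above the separated molecules at ωB97M-V/def2-TZVP//B3LYP-D3(BJ)/def2-SVP in the gas phase, came out 4.2 kcal/mol too small. Set side by side, the barrier in electronic energy above the separated molecules at ωB97M-V/def2-TZVP//B3LYP-D3(BJ)/def2-SVP in the gas phase of the chloro member lies 5.7 kcal/mol above that of the trifluoromethyl member.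

Now the transition states. The varied group stands on C6. The new bond at that carbon is C1-C6, and the new bond at the cyano-bearing carbon is C2-C5. C1-C6 at the transition state of the chloro member, 2.03 Å, is shorter than C2-C5, 2.23 Å, and C1-C6 at the transition state of the trifluoromethyl member, 2.03 Å, is shorter than C2-C5, 2.23 Å. The bond orders are of Wiberg's kind, in the IAO basis, at B3LYP-D3(BJ)/def2-SVP. Across the pair, the two members are about the same in the C1-C6 distance, the C2-C5 distance, the share of its change in bond order that C1-C6 has made and the share of its change in bond order that C2-C5 has made, all at the transition state. Along the path, the transition state is central in both members. For the products of the step, the reaction energy in electronic energy between the separate, relaxed molecules of the two sides at ωB97M-V/def2-TZVP//B3LYP-D3(BJ)/def2-SVP in the gas phase for the trifluoromethyl member, -18.6 kcal/mol, is lower than that for the chloro member, -16.2 kcal/mol. For the method that supplied the geometries, the barrier in electronic energy above the separated molecules at B3LYP-D3(BJ)/def2-SVP in the gas phase for the chloro member, 16.8 kcal/mol, is higher than that for the trifluoromethyl member, 10.9 kcal/mol.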